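The drawn structures come first: `C[C@@](c1ccnc(Nc2ccc(C#N)cc2)n1)(c1cccc2ccccc12)[OH:2].CN(C)c1cc[n+:7]([C:5](C)=O)cc1.CC(C)C(=O)[O-:1]>>C[C@@](c1ccnc(Nc2ccc(C#N)cc2)n1)(c1cccc2ccccc12)[O:2][C:5](C)=O.CC(C)C(=O)[OH:1].CN(C)c1cc[n:7]cc1`. The substrate is a tertiary alcohol. Its carbinol carbon carries a methyl group, a naphthyl ring, a pyrimidine ring and the hydroxyl group O2-H2. The acetyl dimethylaminopyridinium has its acetyl carbon C5 on the ring nitrogen N7, which bears the formal positive charge. The isobutyrate bears its negative charge on O1. Across the arrow, O2-C5 forms and H2-O1 forms, while C5-N7 breaks and O2-H2 breaks. The right side shows an acetate ester on the carbinol carbon, a neutral carboxylic acid and the neutral aminopyridine.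

In kind, the step is an acyl transfer from an acyl pyridinium ion to an alcohol, with a carboxylate taking the proton.

The forecaster was given the drawings, the bonds that change, the method and the questions, and no number. The forecaster pictured the reactants in the gas phase as a tight ion pair. Such a pair should be strongly stabilised and should give a deep reference for the barrier. The forecaster reasoned that the naphthyl and pyrimidine rings would hinder the approach of O2 to C5. The forecaster thought the electron-poor heteroaryl group would lower the nucleophilicity of O2 a little. The forecaster concluded that the high reactivity of the acyl cation would offset these effects. It argued that a neutral alcohol oxygen could not bond to C5 without shedding its proton to the carboxylate. The forecaster judged the carboxylate a strong base in the gas phase, so H2 should sit closer to O1 than to O2 in the transition state. The forming O2-C5 bond should be long there compared with a finished tetrahedral bond.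

Both geometries and energies come from OrbMol v2, which is a neural network potential. The potential was trained to match ωB97M-V/def2-TZVPD. The electronic energies were corrected by a small network trained on related steps at the potential's target DFT level. Barriers are counted from the minimum on the reactant side, as gas-phase electronic energy; at the reactant end the molecules form one complex.

How high is the step? The computation finds an 11.0 kcal/mol barrier. The blind guess of 14.0 kcal/mol for the barrier lies 3.0 kcal/mol over the calculated value. The step as drawn comes with a reaction energy of -11.6 kcal/mol, between the two end minima, with the products together as one complex. The barrier is counted from one conformer and arrangement of the partners, and a lower one may exist.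

Now the geometry of the saddle point. GFN2-xTB provided the bond orders, of Wiberg's kind. At the acetyl carbon, the computed structure has O2-C5 at 2.12 Å at the saddle point. The forecast of 1.78 Å for O2-C5 is 0.34 Å shorter than the calculated value. The same picture carries O2-C5 with a bond order of 0.25. The ester in the product shows O2-C5 of length 1.36 Å at the product end.

On the side of the ring nitrogen, the reactant shows C5-N7 at 1.47 Å at the start of the path. The transition state shows C5-N7 of length 1.50 Å. Its bond order there gives C5-N7 with a bond order of 0.87.

That leaves the proton. The hydroxyl group of the reactant has an O2-H2 distance of 0.99 Å at the path's reactant end. The transition state has O2-H2 at 1.33 Å in the transition state, beside O2-H2 with a bond order of 0.26. On the carboxylate side, the same structure gives H2-O1 with a bond order of 0.56. The acid in the product has H2-O1 at 0.98 Å at the product end. Back at the transition state, the computed geometry has an H2-O1 length of 1.11 Å at the transition state. The guess of 1.10 Å for H2-O1 is 0.01 Å shorter than the calculated value. Zero-point energy is missing from the electronic energies, while a hydrogen moves in this step. The path ends with the pyridine off the carbon, and a shallow adduct in between cannot be ruled out at the reference level.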